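The forecaster could see the structures, the bonds that change, the level of theory and the medium, and could see no number from the calculation at all. You get the same view: `C[S:7]c1cccc(Cl)c1.C[C:1](=[O:3])[O:8][OH:2]>>C[S@@:7](c1cccc(Cl)c1)=[O:2].C[C:1]([OH:3])=[O:8]`.

The step drawn here, read from left to right, is an oxidation of a sulfide or thiophene at sulfur by a peracid. The barrier is computed for the neutral sulfide and the neutral peracid in the gas phase, so it gives no rate, and this step alone does not show how a sulfide compares with its sulfoxide.

Partner A is `C[S:7]c1cccc(Cl)c1`, which bears S7, and partner B is `C[C:1](=[O:3])[O:8][OH:2]`, which bears C1, O2, O3, H2 and O8. What can you read off the drawing? S7 carries a methyl group and a chlorinated aryl ring. In partner B, O2 stands between H2 and O8, and O8 is joined to C1, which also bears the carbonyl oxygen O3. S7-O2 forms, H2-O3 forms, O2-H2 breaks and O2-O8 breaks.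

So what would somebody make of this with only a pencil? The forecaster reasoned that S7 would attack O2 as a nucleophile. It reasoned that the O2-O8 bond would break in the same motion. The forecaster expected H2 to migrate to O3 in that motion and to complete its move only past the transition state.

How high should the barrier be? The forecaster reasoned that the chlorine on the ring would withdraw electrons inductively and leave S7 a weaker nucleophile. That should raise the barrier slightly. O3 should be a good internal acceptor for H2, and that should keep the barrier in check. The forecaster reasoned that no surrounding medium would help a polar transition state. From these points the forecaster inferred one figure for the free-energy barrier.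

And the transition state? The forecaster expected a long S7-O2 contact there. H2 should still be essentially bonded to O2, with a length guessed for the new contact to O3 as well. The forecaster concluded that the transition state would be early because the heavy-atom changes would be partial and the proton would have hardly moved.

Now the calculation. Unless something else is named, barriers are counted from the complex of the two partners and given in free energy (low modes after Grimme, 1 M), in the gas phase, at ωB97M-V/def2-TZVP//B3LYP-D3(BJ)/def2-SVP.

Which pair of frontier orbitals stands closer? The gap from the HOMO of partner B to the LUMO of partner A at B3LYP-D3(BJ)/def2-SVP, 7.2 eV, is larger than the gap from the HOMO of partner A to the LUMO of partner B at B3LYP-D3(BJ)/def2-SVP, 5.6 eV.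

What does it cost to bend the two partners into shape, and what comes back between them? The 2.3 kcal/mol of electronic energy to distort partner A, the 27.5 kcal/mol of electronic energy to distort partner B and the electronic interaction energy of -23.1 kcal/mol between them add up to the barrier of 6.7 kcal/mol in electronic energy above the separated molecules at B3LYP-D3(BJ)/def2-SVP in the gas phase.

And the climb you care about most? Here the calculation arrives at a barrier of 22.8 kcal/mol above the complex of the two partners, in free energy (low modes after Grimme, 1 M) at ωB97M-V/def2-TZVP//B3LYP-D3(BJ)/def2-SVP in the gas phase. The blind forecast of 17.0 kcal/mol for the barrier in free energy (low modes after Grimme, 1 M) above the complex of the two partners at ωB97M-V/def2-TZVP//B3LYP-D3(BJ)/def2-SVP in the gas phase proved 5.8 kcal/mol too low.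

Over the whole step you have a reaction energy that comes to -46.6 kcal/mol between the minima at the two ends of the path, in free energy (low modes after Grimme, 1 M) at ωB97M-V/def2-TZVP//B3LYP-D3(BJ)/def2-SVP in the gas phase.

Let us go to the geometry. Where does the new contact to sulfur stand? The optimised structures have S7-O2 at 1.53 Å at the product end of the path and S7-O2 at 2.12 Å at the transition state. The forecast of 2.05 Å for S7-O2 proved 0.07 Å too short, which counts as a hit.

What about the new contact to the hydrogen? Here the structures have H2-O3 at 1.00 Å at the product end of the path and H2-O3 at 1.64 Å at the transition state. On this length, the forecast of 1.55 Å for H2-O3 proved 0.09 Å too short, which counts as a hit.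

Now you look at the two bonds that break. They stand as O2-H2 at 0.99 Å at the reactant end of the path and O2-O8 at 1.43 Å. The saddle point has O2-H2 at 1.01 Å at the transition state and O2-O8 at 1.85 Å.

Lengths alone leave one question open: how far has each bond come? You need two definitions for that. Charges are IAO charges and bond orders are Wiberg bond orders in the IAO basis, at B3LYP-D3(BJ)/def2-SVP.

Take sulfur's charge along the way: the structures carry S7 with a charge of 0.17 e at the reactant end of the path and S7 with a charge of 0.45 e at the transition state. The oxygen that stays with the acid carries O8 with a charge of -0.16 e at the reactant end of the path and O8 with a charge of -0.36 e at the transition state.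

Take the heavy atoms now. S7-O2 has made 40% of its change in bond order, and O2-O8 has made 50% of its change in bond order.

Turn then to the hydrogen. H2-O3 has made 13% of its change in bond order, and O2-H2 has made 10% of its change in bond order.

What does that make for the four bonds as a set? On average the four forming and breaking bonds stand at 28% of their change in bond order. The blind forecast that the transition state would be early holds: the transition state is early.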